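Let us begin with what the forecaster could see: the drawn structures and the bonds that change. It could see no number of the calculation, neither an energy nor a length. So we write the step on the board just as it stood in front of the forecaster: `O(CC(F)(F)F)[C@]([O-:10])([NH+:6]1CCCC1)/C=C1/C(=O)N(CC(C)C)c2c1cccc2F.[nH:9]1[c:2](=[O:5])cccc1>>FC(F)(F)CO[C@]([OH:10])([N:6]1CCCC1)/C=C1/C(=O)N(CC(C)C)c2c(cccc12)F.c1ccc[c:2]([OH:5])[n:9]1`.

In kind, the step is a proton relay via 2-pyridone which converts a zwitterionic tetrahedral adduct into the neutral one.

Let us read the left side slowly. The substrate has one tetrahedral carbon that bears four groups: the oxygen of the trifluoroethoxy group, the negatively charged O10, the positively charged N6 of the pyrrolidine ring, and an alkene carbon. N6 bears H6. The pyridone is a six-membered ring. Its N9 bears H9, and its C2 bears O5.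

Now the right side. O10 bears the former H9, and N6 bears no hydrogen, so both charges of the substrate are gone. In the other product, O5 bears the former H6 and N9 bears no hydrogen. So two bonds form, O10-H9 and H6-O5, and two break, N6-H6 and N9-H9.

What would somebody make of this with nothing but the drawing? The forecaster pictured the two molecules tightly joined by two short contacts. It reasoned that little motion should then be needed to reach the saddle point. The forecaster thought that this should fix the free energy barrier. For the bonds, the forecaster expected the strongly basic O10 to draw H9 off N9, which would leave N9-H9 clearly stretched. It reasoned that O5 should then become basic enough to pull H6. It expected N6-H6 to be less advanced, but longer than a normal ammonium bond. The forecaster assumed that this proton would begin to move as negative charge built on O5.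

Now the calculation.

A neural network potential named OrbMol v2 supplied both energies and geometries.

Gas-phase free energy (1 atm, 298 K, Grimme's treatment of low modes) is meant, counted from the minimum at the start of the path, unless noted; in that minimum the molecules form one complex.

For the whole step we write down a -1.1 kcal/mol reaction energy, from start to end of the path, with the products still together as one complex. Next comes a barrier of 1.6 kcal/mol. The blind guess of 3.0 kcal/mol for the barrier came out 1.4 kcal/mol too high. The path began from a single starting conformer.

We turn to the two oxygens that receive a proton. H6-O5 at the saddle point, 1.49 Å, is longer than O10-H9, 1.16 Å. On the right of the board we read O10-H9 measuring 0.99 Å at the path's product end and H6-O5 measuring 1.01 Å at the product end of the path.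

Bond orders are Wiberg's, taken from GFN2-xTB. The two new bonds show O10-H9 with a bond order of 0.49 at the saddle point and H6-O5 with a bond order of 0.19. The ring of the pyridone has O5-C2 with a bond order of 1.38. The two bonds that break show N6-H6 with a bond order of 0.71 and N9-H9 with a bond order of 0.38.

We stay with those two bonds and ask for their lengths, taking the proton on N6. We write N6-H6 measuring 1.04 Å at the reactant end and N6-H6 measuring 1.09 Å at the transition state on the board. The forecast of 1.20 Å for N6-H6 ended up 0.11 Å too long.

The proton on N9 comes next. Its bond appears with N9-H9 of length 1.05 Å at the path's start and N9-H9 measuring 1.33 Å in the transition structure. The forecast of 1.40 Å for N9-H9 was 0.07 Å too long. The potential was fitted to ωB97M-V in def2-TZVPD. The energy of the saddle point was lowered by three tenths of a kcal/mol, to match DFT on related steps.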